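How high is the barrier that holds this ring in its starting shape? The molecule is drawn here: `c1cc(ccc1)[C@@H]1[C@@H](S([N:6]2[CH2:3][CH2:7][N:4]([CH2:5][CH2:1]2)[C:2]([O:8]CC)=O)(=O)=O)O1`. The moving part runs C7-C3-N6-C1-C5-N4, the full circuit of the ring, with N4 and N6 facing each other across it. N4 carries the ethyl carbamate through C2, and N6 carries the sulfonyl group, which leads to an epoxide bearing a phenyl group. What happens here is a piperazine ring passing out of its chair. Every bond stays in place throughout, and start and end share the same drawing. OrbMol v2 (a neural network potential) produced the structures and energies.

The forecaster read the ring as a chair with N4 and N6 at opposite corners, and took N4 to be almost planar, its lone pair delocalised into the carbonyl, with rotation about N4-C2 largely locked. It judged that this conjugation had to survive the motion, leaving most of the twisting to the C1-C5 and C3-C7 bonds. N6 seemed mildly pyramidal and cheap to invert, its sulfonyl group free to swing toward a pseudo-equatorial position without adding much strain, while the epoxide and phenyl group looked like distant spectators. Starting from the cost of a saturated carbocycle, the forecaster weighed shorter carbon-nitrogen bonds, which add some eclipsing strain, against the flattened nitrogens, which remove torsional penalty at those corners. It placed the barrier a little below the carbocyclic value. The twist-boat also seemed a little below its carbocyclic counterpart, eased around the flattened nitrogens and letting the polar groups orient favourably, yet the end point was still judged clearly uphill.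

The calculation traces the path atom by atom. From the chair the ring goes over to a boat-like form. Barriers start from the starting minimum, as gas-phase electronic energy. The calculation yields a 2.3 kcal/mol barrier. One initial conformer lies behind the barrier. On the barrier the forecaster gave 9.5 kcal/mol, which is 7.2 kcal/mol too high. The end lies 2.2 kcal/mol below the start, and the same path carries a barrier of 4.5 kcal/mol for the way back. On end minus start the forecaster said 4.8 kcal/mol, which is 7.0 kcal/mol too high. The total of the bond angles around N4 is about 345° in the chair, 349° at the saddle point and about 360° in the boat-like form. The twist about C2-N4 (zero when flat) is about 20° at the saddle point. The potential was built to copy ωB97M-V in def2-TZVPD. The sulfonyl group, the epoxide and the phenyl group remain attached at N6 along this whole path. The step stops short of the other chair, which was left out.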